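Bonds to account for in `C[S@:5](=[O:6])[C:4](C)(C)[CH2:1]c1cccnc1>>C[S:5][OH:6].C[C:4](C)=[CH:1]c1cccnc1`: H1-O6 forms, H1-C1 breaks and C4-S5 breaks. The step drawn here, read from left to right, is a sulfoxide syn elimination. The one molecule on the left is a methyl sulfoxide: S5 carries a methyl group, O6 and C4, and it is drawn as a stereocentre. C4 bears two methyl groups beside S5 and C1. C1 is a methylene carbon with H1, a second hydrogen and a pyridine ring, a six-membered ring with one nitrogen; one ring carbon stands between the nitrogen and the ring carbon bonded to C1. Two molecules stand on the right. One is methanesulfenic acid: S5 now has the methyl group and O6, with a single bond drawn to O6 in place of the double bond of the sulfoxide, and O6 carries the former H1. The other is an alkene, and C1-C4 rises to a double bond. C4 holds its two methyl groups at one end of that bond, and C1 holds the pyridine ring and one hydrogen at the other. The two carbons that give up a partner, C1 and C4, are the two ends of the new double bond. All energies are electronic energies in the gas phase; each reaction energy is taken between the separate, relaxed molecules of the two sides; the two levels differ in how the energy is computed, not in the structures: the geometries are those of B3LYP-D3(BJ)/def2-SVP. This step's reaction energy is 10.7 kcal/mol at B3LYP-D3(BJ)/def2-SVP and 14.5 kcal/mol at B3LYP-D3(BJ)/def2-TZVP: the reaction energy shifts by +3.8 kcal/mol. Among the 121 steps counted for this class, shifts run from +2.9 kcal/mol to +6.1 kcal/mol in eight cases of ten, with a median of +4.7 kcal/mol; not among those counted, this step lies inside that span. For a further step of this class, add 4.7 kcal/mol to the value at B3LYP-D3(BJ)/def2-SVP, and the result estimates that step's reaction energy at B3LYP-D3(BJ)/def2-TZVP; 1.8 kcal/mol is the margin (how far that span reaches from its median); what the margin covers is the shift's spread among the counted steps, not the error of either level. This step by the rule: 10.7 kcal/mol plus 4.7 kcal/mol comes to 15.4 kcal/mol, against 14.5 kcal/mol at B3LYP-D3(BJ)/def2-TZVP; the two values lie 0.9 kcal/mol apart, inside the margin; without the median shift the two values lie 3.8 kcal/mol apart.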